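Start with the structures as drawn. In `[CH:7]#[N+:9][CH2-:2].COC(=O)OC[C:4]#[CH:8]>>COC(=O)OC[C:4]1=[CH:8][CH2:2][N:9]=[CH:7]1` the partner `[CH:7]#[N+:9][CH2-:2]` carries a bare hydrogen on C7, has a positively charged N9 in the middle, and ends in C2, a methylene end with a formal negative charge. The alkyne `[CH:8]#[C:4]COC(=O)OC` has a terminal C8, and on C4 it bears a methylene linked to the methyl carbonate. The second member, `[CH2-:2][N+:9]#[C:7]c1ccccc1`, differs in one group: phenyl stands on C7 in place of hydrogen, and the alkyne stays the same. C7-C4 forms and C2-C8 forms. The product ring has five members: C7, N9, C2, C8 and C4. The varied group sits directly on an atom that gains a bond.

What should phenyl do there? The forecaster reasoned that a phenyl ring on C7 would spread the charge of the free partner and calm it. It reasoned, mistakenly, that this would also pull down the top filled orbital of that partner and weaken its contact with the alkyne; conjugation with phenyl in fact raises that orbital. The forecaster expected part of that conjugation to be lost at the transition state as C7 bends. It concluded that the hydrogen member should have the lower barrier, and it guessed a definite gap in favour of hydrogen.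

How high are the two barriers? Unless something else is named, an energy here is an electronic energy at ωB97M-V/def2-TZVP on geometries from B3LYP-D3(BJ)/def2-SVP in the gas phase and a barrier is counted from the separated molecules. The blind forecast that the hydrogen member would have the lower barrier does not hold: the barrier in electronic energy above the separated molecules at ωB97M-V/def2-TZVP//B3LYP-D3(BJ)/def2-SVP in the gas phase for the phenyl member, 4.0 kcal/mol, is lower than that for the hydrogen member, 5.8 kcal/mol. As for the size of the difference, the blind forecast of 3.0 kcal/mol for the gap by which the hydrogen member would lie below the other, both barriers taken in electronic energy above the separated molecules at ωB97M-V/def2-TZVP//B3LYP-D3(BJ)/def2-SVP in the gas phase, came out 4.8 kcal/mol too large.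

Set member against member, the barrier in electronic energy above the separated molecules at ωB97M-V/def2-TZVP//B3LYP-D3(BJ)/def2-SVP in the gas phase of the phenyl member lies 1.8 kcal/mol below that of the hydrogen member.

What do the two transition states look like? The bonds to ask about are C7-C4, at the varied atom, and then C2-C8, at the other end of the partner. By bond order is meant the Wiberg bond order in the IAO basis, at B3LYP-D3(BJ)/def2-SVP. The two members are about the same in the mean share of their change in bond order that the two forming bonds have made, the share of its change in bond order that C7-C4 has made, the share of its change in bond order that C2-C8 has made and the synchronicity, all at the transition state. The transition state is early in both members. In the phenyl member, C2-C8 and C7-C4 are about equally far along at the transition state of the phenyl member.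

Where does the step end? Each member closes its five-membered ring, and in the calculation the reaction energy in electronic energy between the separate, relaxed molecules of the two sides at ωB97M-V/def2-TZVP//B3LYP-D3(BJ)/def2-SVP in the gas phase for the hydrogen member, -97.6 kcal/mol, and that for the phenyl member, -98.1 kcal/mol, are about the same.

One pair of barriers remains, taken from the geometry optimisations themselves: the barrier in electronic energy above the separated molecules at B3LYP-D3(BJ)/def2-SVP in the gas phase for the phenyl member, 0.2 kcal/mol, is lower than that for the hydrogen member, 3.6 kcal/mol.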